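`CC(C)(C)/[CH:6]=[CH:7]/[CH2:3][Si:5](F)(F)F>>CC(C)(C)[C@H:6]([CH:7]=[CH2:3])[Si:5](F)(F)F`

`C/[CH:6]=[CH:7]/[CH2:3][Si:5](F)(F)F>>C[C@H:6]([CH:7]=[CH2:3])[Si:5](F)(F)F`

Taken from left to right as drawn, the one reaction is a 1,3-silyl shift of an allylsilane and so is the other.

One group is swapped between the two reactions, and nothing else: where the tert-butyl member has a tert-butyl group, the methyl member has a methyl group. Left-hand side, in both: a single allylsilane, with the trifluorosilyl group on the methylene carbon C3, C3 joined to C7, and a double bond between C7 and C6. Right-hand side, in both: a single molecule with the same atoms, the silicon now on C6 and C3 a terminal methylene end. The bond changes, told once for both members: Si5-C6 forms and Si5-C3 breaks. The double bond also changes place as drawn: C7-C6 drops to a single bond, and C3-C7 rises to a double bond. C6 is a stereocentre on the right-hand side, drawn with one configuration, and the left-hand side has none. Where the swapped group sits: on C6, on both sides. So it stands directly on an atom whose bonds change, the carbon that receives the silicon, and on the right-hand side it shares that carbon with Si5.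

Two reaction energies within 1.0 kcal/mol of each other are too close to call; otherwise the more negative one is named as the lower; both reaction energies are defined alike: the difference between the reactant and the product, each at its lowest located minimum, with the left-hand side subtracted; reactants and products keep their gas-phase structures, and the solvent model is applied to these in a single-point calculation; neither the kind of energy nor the level changes: each number is an electronic reaction energy at B3LYP-D3(BJ)/def2-SVP.

In the gas phase the tert-butyl member shows a reaction energy of 2.1 kcal/mol, the methyl member one of 3.6 kcal/mol; the tert-butyl member's reaction energy is the lower of the two, by 1.5 kcal/mol.

In a conductor-like polarizable continuum model of toluene the reaction energy of the tert-butyl member is 2.1 kcal/mol and that of the methyl member 3.7 kcal/mol: a difference of 1.6 kcal/mol, and the tert-butyl member lies lower.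

On paper, the methyl member's reaction forwards and the tert-butyl member's backwards add up to an exchange, whose energy is the methyl member's reaction energy less the tert-butyl member's.

Between the gas phase and the conductor-like model of toluene the shifts in reaction energy are 0.0 kcal/mol for the tert-butyl member, +0.1 kcal/mol for the methyl member; the difference between the two changes by 0.1 kcal/mol, from +1.5 kcal/mol to +1.6 kcal/mol.

From 183 reactions of this class 241 pairs were formed and counted: this change of medium shifts a reaction energy by 0.1 kcal/mol and the difference within a pair by 0.1 kcal/mol, median sizes; in eight pairs out of ten the difference changes by at most 0.3 kcal/mol; for the 133 pairs that can be ranked in the gas phase, the ranking in the conductor-like model of toluene is the same in 127, reversed in none and too close to call in 6; this pair is part of that count.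

For one more pair from the class, carry the difference in the gas phase over unchanged; eight times out of ten the difference in the conductor-like model of toluene lies within 0.3 kcal/mol of that; of the 133 ranked pairs the ranking survives in 127; here the difference is no steadier than a single reaction energy, whose median shift is 0.1 kcal/mol against 0.1 kcal/mol; whether the continuum model is right in itself, these counts do not say.

This pair: a change of 0.1 kcal/mol in the difference, within the 0.3 kcal/mol that covers eight pairs in ten; in the gas phase as in the conductor-like model of toluene, the lower reaction energy belongs to the tert-butyl member.

How often such an estimate holds was counted on some computed cases of the class; for further cases it may hold less often.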